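Let us start at the board with the left-hand molecule, `N#Cc1cccc(-c2nnn(-c3ccccc3)n2)c1`, and read what is drawn. It has a five-membered ring of one carbon and four nitrogens. With labels the whole step is `N#Cc1cccc(-[c:4]2[n:5][n:2][n:8](-c3ccccc3)[n:7]2)c1>>N#Cc1cccc([C:4]#[N+:7][N-:8]c2ccccc2)c1.[N:5]#[N:2]`. The ring carbon, C4, carries a phenyl ring that bears a cyano group, and its two ring neighbours are N5 and N7. N8 carries a plain phenyl group, and its two ring neighbours are N2 and N7. So N7 stands between C4 and N8, and N2 and N5 are bonded to each other on the opposite side of the ring.

Now we look across the arrow. Two bonds break, C4-N5 and N8-N2. That releases N2 and N5 as dinitrogen, `N#N`. What remains is the open chain `N#Cc1cccc([C:4]#[N+:7][N-:8]c2ccccc2)c1`, drawn with a triple bond between C4 and N7, a formal positive charge on N7 and a formal negative charge on N8. The cyano group and both aryl rings stay as they were.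

The saddle point and the minima on both sides are optimised at B3LYP-D3(BJ)/def2-SVP in gas phase, and every other level is a single point on those structures. So we have three questions for the board. How high is the barrier at each level? What reaction energy does each level give? And how far, and in which direction, does each level stand from the level of the geometries?

One convention comes ahead of the numbers: energies are given in electronic energy at B3LYP-D3(BJ)/def2-SVP in the gas phase, unless something else is named, and a barrier is counted from the reactant at its lowest located minimum. For the loss of dinitrogen from our ring, the calculation has a barrier of 39.6 kcal/mol in electronic energy above the reactant at its lowest located minimum at B3LYP-D3(BJ)/def2-SVP in the gas phase.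

We write the single points beneath it, one line each. The next line reads a barrier of 36.0 kcal/mol in electronic energy above the reactant at its lowest located minimum at B3LYP-D3(BJ)/def2-TZVP//B3LYP-D3(BJ)/def2-SVP in the gas phase. Under that we put a barrier of 49.4 kcal/mol in electronic energy above the reactant at its lowest located minimum at M06-2X/6-31G(d)//B3LYP-D3(BJ)/def2-SVP in the gas phase. Then comes a barrier of 46.7 kcal/mol in electronic energy above the reactant at its lowest located minimum at M06-2X/def2-TZVP//B3LYP-D3(BJ)/def2-SVP in the gas phase. The bottom line of this column holds a barrier of 48.6 kcal/mol in electronic energy above the reactant at its lowest located minimum at ωB97M-V/def2-TZVP//B3LYP-D3(BJ)/def2-SVP in the gas phase.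

Now we turn to the two ends of the arrow, in a second column. The starting entry is a reaction energy of 22.9 kcal/mol in electronic energy between the separate, relaxed molecules of the two sides at B3LYP-D3(BJ)/def2-SVP in the gas phase. Beside the next level stands a reaction energy of 15.7 kcal/mol in electronic energy between the separate, relaxed molecules of the two sides at B3LYP-D3(BJ)/def2-TZVP//B3LYP-D3(BJ)/def2-SVP in the gas phase. The third entry is a reaction energy of 27.1 kcal/mol in electronic energy between the separate, relaxed molecules of the two sides at M06-2X/6-31G(d)//B3LYP-D3(BJ)/def2-SVP in the gas phase. The fourth is a reaction energy of 19.4 kcal/mol in electronic energy between the separate, relaxed molecules of the two sides at M06-2X/def2-TZVP//B3LYP-D3(BJ)/def2-SVP in the gas phase. We close the column with a reaction energy of 25.0 kcal/mol in electronic energy between the separate, relaxed molecules of the two sides at ωB97M-V/def2-TZVP//B3LYP-D3(BJ)/def2-SVP in the gas phase.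

That leaves the third question, and we go back to the barrier column and take its lines from the top. Set against B3LYP-D3(BJ)/def2-SVP, B3LYP-D3(BJ)/def2-TZVP//B3LYP-D3(BJ)/def2-SVP lowers the barrier, counted from the reactant at its lowest located minimum, by 3.6 kcal/mol, both in electronic energy in the gas phase. On the next line, set against B3LYP-D3(BJ)/def2-SVP, M06-2X/6-31G(d)//B3LYP-D3(BJ)/def2-SVP raises the barrier, counted from the reactant at its lowest located minimum, by 9.8 kcal/mol, both in electronic energy in the gas phase. One line down, set against B3LYP-D3(BJ)/def2-SVP, M06-2X/def2-TZVP//B3LYP-D3(BJ)/def2-SVP raises the barrier, counted from the reactant at its lowest located minimum, by 7.1 kcal/mol, both in electronic energy in the gas phase. And on the bottom line, set against B3LYP-D3(BJ)/def2-SVP, ωB97M-V/def2-TZVP//B3LYP-D3(BJ)/def2-SVP raises the barrier, counted from the reactant at its lowest located minimum, by 9.0 kcal/mol, both in electronic energy in the gas phase.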